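In `Cl[C:1]#[CH:9].C1CO[BH:3]O1>>Cl/[CH:1]=[CH:9]/[B:3]1OCCO1`, chlorine sits on C1 of the alkyne chloroethyne and one hydrogen on C9, while B3 of the borane bears H3 and two oxygen atoms, which tie it into a five-membered ring with two methylene carbons. The step drawn here, read from left to right, is a hydroboration of an alkyne by a free monomeric borane, boron and hydrogen adding to one side over four centres. Two bonds form and one breaks. C9, the alkyne carbon that bears hydrogen, takes up B3 in the new C9-B3 bond; C1, the carbon that bears chlorine, takes up H3 in the new C1-H3 bond; the B3-H3 bond breaks. The product is an alkene: C1 and C9 each bear one hydrogen, C1 also chlorine and C9 also boron, with chlorine and boron on opposite sides of the double bond. Gas phase, electronic energies, barriers from the separated molecules; the geometries come from B3LYP-D3(BJ)/def2-SVP. The barrier of this step: 37.5 kcal/mol at B3LYP/def2-SVP; 33.0 kcal/mol at B3LYP-D3(BJ)/def2-SVP; the move, -4.5 kcal/mol. Over 67 steps of the class, computed alike, that change has a median of -6.1 kcal/mol; its middle eight tenths run from -8.1 kcal/mol to -5.0 kcal/mol: this step lies over the upper end of that span. What to allow for on a next step of this class computed alike: 2.0 kcal/mol around the barrier at B3LYP/def2-SVP with the class's median added, as in eight of ten or more of these steps. Left as it stands, this step's 37.5 kcal/mol at B3LYP/def2-SVP lies 4.5 kcal/mol from its barrier at B3LYP-D3(BJ)/def2-SVP; the sum with the median, 31.4 kcal/mol, is 1.6 kcal/mol off, within the allowance; that allowance is the span's longer side from the median: a step can lie beyond the end nearer the median and within the allowance. None of the 67 steps counted is this step.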